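Let us put the two molecules on the board and look at what every path starts from. On the left we have `C[Si](C)(C)[CH:8]=[N+:2]=[N-:9]`, a chain of C8, N2 and N9, with a trimethylsilyl group and a hydrogen on C8. On the right stands `C[C:1]1=[CH:3]C(=O)OC1=O`, a five-membered ring with two carbonyl groups and one ring oxygen; its double bond joins C1, which carries a methyl group, to C3, which carries a hydrogen. All four paths share this start, and they share a plan: the two ends of the chain, C8 and N9, reach across to C1 and C3, and the reacting atoms make a ring of five atoms at the transition state. In every path two bonds form, C8-N2 drops to a single bond and C1-C3 drops to a single bond. The product holds a new five-membered ring, fused to the old one at C1 and C3, with N2 and N9 joined inside it.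

The fork has two layers. Which carbon of the double bond takes which end of the chain? Paths 3 and 4 make C8-C3 and N9-C1; paths 2 and 1 make C8-C1 and N9-C3. Each pair then splits by configuration. Path 3 leads to `C[C@@]12N=N[C@@H]([Si](C)(C)C)[C@@H]1C(=O)OC2=O` and path 4 to `C[C@]12N=N[C@@H]([Si](C)(C)C)[C@H]1C(=O)OC2=O`, while path 2 leads to `C[C@]12C(=O)OC(=O)[C@H]1N=N[C@@H]2[Si](C)(C)C` and path 1 to `C[C@]12C(=O)OC(=O)[C@H]1N=N[C@H]2[Si](C)(C)C`. Inside each pair the same atoms are joined, and the new stereocentres are arranged differently.

Our yardstick for bonds goes on the board now: bond orders are Wiberg bond orders in the IAO basis, at B3LYP-D3(BJ)/def2-SVP. We have three things to ask. How far have the new bonds come at each saddle point? How high does each saddle point stand? And where does each one sit on the way to product?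

Path 3 comes up for inspection. The optimised structure has C8-C3 at 2.13 Å and N9-C1 at 2.25 Å at the transition state of path 3, and the two forming bonds have made 38% of their change in bond order on average. The same structure carries a synchronicity of 0.84 at the transition state of path 3.

Path 2 puts the carbons the other way round. Here the calculation has C8-C1 at 2.13 Å and N9-C3 at 2.22 Å at the transition state of path 2, and the two forming bonds have made 40% of their change in bond order on average. This structure carries a synchronicity of 0.85 at the transition state of path 2.

Path 1 closes the same two bonds as path 2, with its own configuration. In the computed structure we read C8-C1 at 2.12 Å and N9-C3 at 2.21 Å at the transition state of path 1, and the two forming bonds have made 40% of their change in bond order on average. Alongside these stands a synchronicity of 0.83 at the transition state of path 1.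

Path 4 returns to the pairing of path 3. Its optimised structure has C8-C3 at 2.13 Å and N9-C1 at 2.23 Å at the transition state of path 4, and the two forming bonds have made 38% of their change in bond order on average. With that goes a synchronicity of 0.83 at the transition state of path 4.

With four structures in front of us, we turn to the energies. The level is ωB97M-V/def2-TZVP//B3LYP-D3(BJ)/def2-SVP in the gas phase and the energies are given in electronic energy, unless something else is named; a barrier is counted from the separated molecules. How high is each saddle point? In rising order of the barrier in electronic energy above the separated molecules at ωB97M-V/def2-TZVP//B3LYP-D3(BJ)/def2-SVP in the gas phase: path 3, 10.5 kcal/mol, and path 4, 10.6 kcal/mol, and path 1, 11.5 kcal/mol, about the same; path 2, 14.4 kcal/mol. For the two paths that pair C8 with C3, the barrier in electronic energy above the separated molecules at ωB97M-V/def2-TZVP//B3LYP-D3(BJ)/def2-SVP in the gas phase of path 3 and that of path 4 lie 0.1 kcal/mol apart, which counts as about the same. Between this pair, path 3 and path 4 lie too close to name a winner. Now path 1 against path 3: the barrier in electronic energy above the separated molecules at ωB97M-V/def2-TZVP//B3LYP-D3(BJ)/def2-SVP in the gas phase of path 3 and that of path 1 lie 0.9 kcal/mol apart, which counts as about the same. Then path 2 against path 3: the barrier in electronic energy above the separated molecules at ωB97M-V/def2-TZVP//B3LYP-D3(BJ)/def2-SVP in the gas phase of path 3 lies 3.9 kcal/mol below that of path 2. Across all four we have a range of 3.9 kcal/mol between the lowest and the highest value of the barrier in electronic energy above the separated molecules at ωB97M-V/def2-TZVP//B3LYP-D3(BJ)/def2-SVP in the gas phase in the series.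

Now the product side of each step. How much energy lies between the two sides? In rising order of the reaction energy in electronic energy between the separate, relaxed molecules of the two sides at ωB97M-V/def2-TZVP//B3LYP-D3(BJ)/def2-SVP in the gas phase: path 3, -28.9 kcal/mol, and path 4, -28.2 kcal/mol, about the same; path 1, -26.1 kcal/mol; path 2, -24.9 kcal/mol.

That leaves our last question, where each saddle point sits on the way from the two molecules to the fused ring. For the pair that joins C8 to C3, the transition state of path 3 is early, and the transition state of path 4 is early. For the other pair, the transition state of path 2 is early, and the transition state of path 1 is central.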